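What do the drawn structures say before any energy is asked for? The diene `F/[CH:3]=[CH:6]/[CH:2]=[CH2:1]` carries a fluorine on C3, one end of its four-carbon chain, while the other end, C1, is a plain methylene. Its partner `CO[C:8]1=[CH:7]CCC1=O` is a five-membered ring ketone. The methoxy group sits on C8, which is also the neighbour of the carbonyl carbon; C7 bears only a hydrogen and a ring methylene. The product `CO[C@:8]12C(=O)CC[C@H:7]1[CH2:1][CH:2]=[CH:6][C@@H:3]2F` tells which atoms meet. C1-C7 forms and C3-C8 forms. C2-C6 rises to a double bond. C1-C2, C6-C3 and C7-C8 each drop to a single bond. The fluorinated carbon thus ends up bonded to the carbon that holds the methoxy group. At the saddle point the reacting atoms form a ring of six atoms, and the approach located is the exo one.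

How high is this saddle point, and how much does the answer depend on the level that is asked? A convention has to be fixed before any number is named: the level is B3LYP-D3(BJ)/def2-SVP in the gas phase and the energies are given in electronic energy, unless something else is named; a barrier is counted from the separated molecules. The saddle point and the minima on both sides were optimised there, and every other level is a single point on those structures. The optimisation level itself yields a barrier in electronic energy above the separated molecules at B3LYP-D3(BJ)/def2-SVP in the gas phase that comes to 12.8 kcal/mol, and with it comes a reaction energy of -36.1 kcal/mol in electronic energy between the separate, relaxed molecules of the two sides at B3LYP-D3(BJ)/def2-SVP in the gas phase.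

What share of that barrier belongs to the dispersion term? With the term left out, the calculation finds a barrier in electronic energy above the separated molecules at B3LYP/def2-SVP//B3LYP-D3(BJ)/def2-SVP in the gas phase that comes to 24.0 kcal/mol; at B3LYP-D3(BJ)/def2-SVP, in electronic energy, the D3(BJ) dispersion term lowers the barrier, counted from the separated molecules, by 11.2 kcal/mol.

What does the triple-zeta basis set give with the dispersion term kept? The single points return a barrier in electronic energy above the separated molecules at B3LYP-D3(BJ)/def2-TZVP//B3LYP-D3(BJ)/def2-SVP in the gas phase that comes to 18.4 kcal/mol, beside a reaction energy of -27.6 kcal/mol in electronic energy between the separate, relaxed molecules of the two sides at B3LYP-D3(BJ)/def2-TZVP//B3LYP-D3(BJ)/def2-SVP in the gas phase. As for the shift, going from B3LYP-D3(BJ)/def2-SVP to B3LYP-D3(BJ)/def2-TZVP//B3LYP-D3(BJ)/def2-SVP, in electronic energy in the gas phase, raises the barrier, counted from the separated molecules, by 5.6 kcal/mol.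

What about the two remaining levels? One of them has a barrier in electronic energy above the separated molecules at M06-2X/6-31G(d)//B3LYP-D3(BJ)/def2-SVP in the gas phase that comes to 16.8 kcal/mol, and going from B3LYP-D3(BJ)/def2-SVP to M06-2X/6-31G(d)//B3LYP-D3(BJ)/def2-SVP, in electronic energy in the gas phase, raises the barrier, counted from the separated molecules, by 4.0 kcal/mol. The other one has a barrier in electronic energy above the separated molecules at M06-2X/6-311+G(d,p)//B3LYP-D3(BJ)/def2-SVP in the gas phase that comes to 18.7 kcal/mol, and going from B3LYP-D3(BJ)/def2-SVP to M06-2X/6-311+G(d,p)//B3LYP-D3(BJ)/def2-SVP, in electronic energy in the gas phase, raises the barrier, counted from the separated molecules, by 5.9 kcal/mol. Outside that comparison, ωB97M-V/def2-TZVP, which benchmarks usually find more accurate, gives this step a barrier of 21.9 kcal/mol and a reaction energy of -38.4 kcal/mol on the same geometries.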